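What happens to the atoms in this step, and what can it tell me about a further step of the same kind?

Let us start with the groups on the reacting atoms, and for that you need the drawing: `FC(F)(F)[C:8]1=[CH:4][C@@H:1](c2ccc(Br)cc2)[O:5]1>>FC(F)(F)[C:8](/[CH:4]=[CH:1]/c1ccc(Br)cc1)=[O:5]`. As drawn, from left to right, this step is a four-electron ring opening of a 2H-oxete.

The reactant is a four-membered ring of three carbons and one oxygen. C8 carries the trifluoromethyl group and is bonded to O5 and, by a double bond, to C4. C4 carries a single hydrogen. C1 carries one hydrogen and a para-bromophenyl group; it is joined to C4 and O5 and is the stereocentre of the reactant. O5 has no substituent of its own, and its two bonds go to C8 and C1.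

The one bond drawn to break is O5-C1. O5 is then bonded to C8 alone, and O5-C8 rises to a double bond. C8-C4 drops to a single bond. C4-C1 rises to a double bond. The product is a trifluoromethyl ketone: its carbonyl carbon C8 bears the trifluoromethyl group and a chain through C4. That chain ends at C1 with the para-bromophenyl group, and the new double bond is drawn trans, with C8 and the aryl group on opposite sides. C1 is no stereocentre in the drawn product.

The barriers told here are electronic energies, all at B3LYP-D3(BJ)/def2-SVP; the geometries are those optimised in the gas phase, and a solvent model enters by single-point energies on them; the zero of every barrier is the reactant at its lowest located minimum. This step has a barrier of 15.0 kcal/mol in the gas phase and one of 13.0 kcal/mol in a conductor-like polarizable continuum model of acetonitrile; the shift with the change of medium is -2.0 kcal/mol. Looking at all 318 counted steps of this class, a median shift of -1.7 kcal/mol is found, and a span of -2.4 kcal/mol to -0.8 kcal/mol for eight of ten; this step belongs to those counted and lies within that span. Turning to a further step of this class, the estimate of the barrier in the conductor-like model of acetonitrile is the value in the gas phase less 1.7 kcal/mol; that estimate has a margin of 0.9 kcal/mol (so far does the span reach from its median); no error of a continuum model is in that margin, only the spread of the shift; with 0.9 kcal/mol of margin on 1.7 kcal/mol, eight cases of ten share the sign of the shift, while its size runs from -2.4 kcal/mol to -0.8 kcal/mol. For the step at hand, 15.0 kcal/mol less 1.7 kcal/mol gives 13.3 kcal/mol; the barrier computed in the conductor-like model of acetonitrile is 13.0 kcal/mol, a distance of 0.3 kcal/mol, inside the margin; had nothing been taken off, 2.0 kcal/mol would lie between the two.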